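What sits on the reacting atoms of `C[N+:6](=[CH2:8])[N-:7]C(=O)C(F)(F)F.CC(=O)[C:3]#[CH:4]>>CC(=O)[C:3]1=[CH:4][N:7](C(=O)C(F)(F)F)[N:6](C)[CH2:8]1`? C8 is a methylene end on N6, and N6 also bears a methyl group and a formal positive charge. N7 carries the formal negative charge and a trifluoroacetyl group. On the alkyne, C3 bears an acetyl group and C4 bears a hydrogen. The step drawn here, read from left to right, is a 1,3-dipolar cycloaddition of an azomethine imine to an alkyne. C8-C3 and N7-C4 form as new bonds, C8-N6 drops to a single bond, and C3-C4 goes from a triple to a double bond. The product holds a five-membered ring.

What could be said of the energies from these structures alone? The forecaster reasoned that the trifluoroacetyl group would make the dipole less nucleophilic and raise the barrier. It expected the acetyl group to polarise the alkyne and make C4 the electrophilic end. The forecaster argued that pairing N7 with C4 should suit that polarisation and offset the penalty. For the overall step, the forecaster reasoned that two new single bonds and a ring double bond conjugated to the ketone should release energy. It thought the lost delocalisation of the dipole should trim that gain.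

What has to be known before any barrier can be quoted? Here the level is ωB97M-V/def2-TZVP//B3LYP-D3(BJ)/def2-SVP in the gas phase, energies are told in electronic energy and a barrier is measured from the separated molecules, save where something else is named. The calculation gives a barrier that comes to 8.2 kcal/mol in electronic energy above the separated molecules at ωB97M-V/def2-TZVP//B3LYP-D3(BJ)/def2-SVP in the gas phase. The blind forecast of 17.0 kcal/mol for the barrier in electronic energy above the separated molecules at ωB97M-V/def2-TZVP//B3LYP-D3(BJ)/def2-SVP in the gas phase came out 8.8 kcal/mol too high.

Is that bare figure the whole answer? With zero-point energy the saddle point stands at a barrier that comes to 9.2 kcal/mol in electronic energy with zero-point energy above the separated molecules at ωB97M-V/def2-TZVP//B3LYP-D3(BJ)/def2-SVP in the gas phase. Enthalpy brings a barrier that comes to 8.8 kcal/mol in enthalpy above the separated molecules at ωB97M-V/def2-TZVP//B3LYP-D3(BJ)/def2-SVP in the gas phase. And free energy? The harmonic treatment yields a barrier that comes to 21.6 kcal/mol in free energy (harmonic, 1 atm) above the separated molecules at ωB97M-V/def2-TZVP//B3LYP-D3(BJ)/def2-SVP in the gas phase. The barrier, counted from the separated molecules, rises by 13.4 kcal/mol when free energy (harmonic, 1 atm) takes the place of electronic energy at B3LYP-D3(BJ)/def2-SVP in the gas phase. Do the low modes matter? Their separate treatment yields a barrier that comes to 22.7 kcal/mol in free energy (low modes after Grimme, 1 atm) above the separated molecules at ωB97M-V/def2-TZVP//B3LYP-D3(BJ)/def2-SVP in the gas phase.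

One choice remains open. A free energy's standard state names the concentration or pressure at which every species is counted, and for dissolved species that is a fixed molar concentration instead of a fixed gas pressure. With the low-mode treatment kept, the switch of standard state gives a barrier that comes to 20.8 kcal/mol in free energy (low modes after Grimme, 1 M) above the separated molecules at ωB97M-V/def2-TZVP//B3LYP-D3(BJ)/def2-SVP in the gas phase. The harmonic counterpart is a barrier that comes to 19.7 kcal/mol in free energy (harmonic, 1 M) above the separated molecules at ωB97M-V/def2-TZVP//B3LYP-D3(BJ)/def2-SVP in the gas phase.

Where does the step lead? The path shows a reaction energy of -58.6 kcal/mol in electronic energy between the minima at the two ends of the path at ωB97M-V/def2-TZVP//B3LYP-D3(BJ)/def2-SVP in the gas phase. The step also shows a reaction energy of -59.1 kcal/mol in electronic energy between the minima at the two ends of the path at B3LYP-D3(BJ)/def2-SVP in the gas phase. The separate molecules show a reaction energy of -64.3 kcal/mol in electronic energy between the separate, relaxed molecules of the two sides at ωB97M-V/def2-TZVP//B3LYP-D3(BJ)/def2-SVP in the gas phase. The blind forecast of -47.0 kcal/mol for the reaction energy in electronic energy between the separate, relaxed molecules of the two sides at ωB97M-V/def2-TZVP//B3LYP-D3(BJ)/def2-SVP in the gas phase came out 17.3 kcal/mol too high.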